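In `O=c1o[cH:6][cH:7][cH:8][c:9]1C(F)(F)F.CS[C:5]#[CH:3]>>CS[C:5]1=[CH:3][C@H:6]2OC(=O)[C@:9]1(C(F)(F)F)[CH:8]=[CH:7]2`, the reacting carbon C9 of the pyrone carries a trifluoromethyl group and is bonded to the ring's carbonyl carbon, while the other reacting carbon, C6, carries one hydrogen and is bonded to the ring oxygen. On the alkyne `[CH:3]#[C:5]SC`, C5 carries a methylthio group, and the terminal carbon C3 carries one hydrogen. As drawn, from left to right, this step is a Diels-Alder reaction of a 2-pyrone with an alkyne. The pyrone ring has six atoms, five carbons and one oxygen, and its carbons C6, C7, C8 and C9 make up the diene. Two new bonds form, C9-C5 and C6-C3: the sulfur-bearing alkyne carbon joins the carbon with the trifluoromethyl group, and the hydrogen-bearing alkyne carbon joins the carbon next to the ring oxygen. Within the four-carbon stretch, C8-C7 rises to a double bond, while C9-C8 and C7-C6 each drop to a single bond. C5-C3, a triple bond in the alkyne, is a double bond in the product `CS[C:5]1=[CH:3][C@@H:6]2[CH:7]=[CH:8][C@@:9]1(C(F)(F)F)C(=O)O2`. There, C9 is bonded to four carbons: C5, C8, the carbonyl carbon and the carbon of the trifluoromethyl group. C6 is bonded to C3, C7, the ring oxygen and one hydrogen. These two carbons are the bridgeheads of a bicyclic lactone, linked by three bridges of two atoms each: C5 and C3, C8 and C7, and the oxygen with the carbonyl carbon. Nothing was optimised in a solvent model: the gas-phase geometries are kept, and the energy in such a model is computed on them as they are; one level serves throughout, B3LYP-D3(BJ)/def2-SVP, and the energies are electronic; as its zero a barrier has the separated molecules. For this step the calculation gives a barrier of 14.7 kcal/mol in the gas phase and of 15.3 kcal/mol in a conductor-like polarizable continuum model of toluene: the change of medium shifts the barrier by +0.6 kcal/mol. In the class as counted, 389 steps, the shifts centre on a median of +0.7 kcal/mol, with eight of ten inside +0.3 kcal/mol to +1.2 kcal/mol; this step belongs to those counted and lies within that span. Should a further step of the class come up, its barrier in the gas phase plus 0.7 kcal/mol stands for the one in the conductor-like model of toluene; the margin that goes with the estimate is 0.5 kcal/mol, the span's greatest distance from the median; no error of a continuum model is in that margin, only the spread of the shift; with 0.5 kcal/mol of margin on 0.7 kcal/mol, eight cases of ten share the sign of the shift, while its size runs from +0.3 kcal/mol to +1.2 kcal/mol. With this step's own numbers the rule reads 14.7 kcal/mol plus 0.7 kcal/mol, or 15.4 kcal/mol, while the conductor-like model of toluene gives 15.3 kcal/mol, so that 0.1 kcal/mol lies between the two, inside the margin; with nothing added the gap would be 0.6 kcal/mol. With the geometries unchanged, a better level, ωB97M-V/def2-TZVP, gives this step a gas-phase barrier of 23.2 kcal/mol.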